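`CCCC(CCC)[S@@H+:4][SiH2-:9]`

A dipropylmethyl group and the hydrogen H4 stand on sulfur S4, and two further hydrogens stand on silicon Si9, in the reaction `CCCC(CCC)[S@@H+:4][SiH2-:9]>>CCCC(CCC)[S:4][SiH3:9]`. As drawn, from left to right, this step is a shift of a hydrogen from sulfur to silicon in the Lewis adduct of a silylene with a single thiol molecule, the second half of the insertion into the S-H bond, computed in the gas phase. On the reactant side, S4 has three partners, the carbon of the dipropylmethyl group, H4 and Si9, and bears a formal positive charge. Si9 has three partners, S4 and its two hydrogens, and bears a formal negative charge. The carbon bonded to S4 carries two propyl chains and one hydrogen. The product is a neutral silyl sulfide with no formal charges: S4 has two partners, that carbon and Si9, and Si9 has four, S4 and three hydrogens, one of them the former H4. The Si9-H4 bond is new on the product side, and the S4-H4 bond is gone. The energies are electronic, in the gas phase; the geometries come from B3LYP-D3(BJ)/def2-SVP and stay the same at both levels; a reaction energy is the difference between the reactant and the product, each at its lowest located minimum. At B3LYP-D3(BJ)/def2-SVP this step's reaction energy is -43.2 kcal/mol; at ωB97M-V/def2-TZVP it is -44.5 kcal/mol; the shift is -1.3 kcal/mol. Over 141 counted steps of this class, the median shift is -1.7 kcal/mol and eight of ten fall between -2.5 kcal/mol and -0.9 kcal/mol; this step, one of those counted, lies inside that span. With a further step of this class in hand, the class's rule gives that step's reaction energy at ωB97M-V/def2-TZVP as the one at B3LYP-D3(BJ)/def2-SVP less 1.7 kcal/mol, usually to within 0.8 kcal/mol, as far as that span reaches from the median; that margin is on the change of level alone. On this step: -43.2 kcal/mol less 1.7 kcal/mol gives -44.9 kcal/mol, where ωB97M-V/def2-TZVP gives -44.5 kcal/mol; the difference, 0.4 kcal/mol, is inside the margin; taken over unchanged, the value at B3LYP-D3(BJ)/def2-SVP would lie 1.3 kcal/mol from the one at ωB97M-V/def2-TZVP.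

How often such an estimate holds was counted on some computed cases of the class; for further cases it may hold less often.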